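Which bonds change in `O=[C:9]([N:3]=[N+:2]=[N-:4])[c:8]1ccccc1Oc1ccccc1>>[N:4]#[N:2].O=[C:9]=[N:3][c:8]1ccccc1Oc1ccccc1`, and how high is the barrier of this step?

The bonds that have to be made and broken are these: C8-N3 has to form, and C8-C9 and N3-N2 have to break. As drawn, from left to right, this step is a Curtius rearrangement.

Take the left side atom by atom. The reactant is an acyl azide built on a diaryl ether. C9 is the carbonyl carbon, and it carries the carbonyl oxygen, N3 and the ring carbon C8. N3 heads a chain of three nitrogens, N3, N2 and N4, with a formal plus charge on N2 and a formal minus charge on N4. C8 belongs to a benzene ring. The ring carbon next to C8 bears a phenoxy group, whose oxygen links this ring to a second benzene ring. None of the reacting atoms carries a hydrogen, and the phenoxy group has no bond on the list of changes.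

The right side holds two molecules. N2 and N4 form molecular nitrogen, a neutral molecule in which N2-N4 is a triple bond. The other product is an isocyanate: C9-N3 rises to a double bond, C9 bears two double bonds, one to oxygen and one to N3, and N3 stands between C9 and C8, with the ring now bound to nitrogen in place of carbon. Both formal charges are gone.

Geometries from B3LYP-D3(BJ)/def2-SVP; on them electronic energies in the gas phase, barriers from the reactant at its lowest located minimum. The barrier of this step: 37.3 kcal/mol at B3LYP/def2-SVP; 36.6 kcal/mol at B3LYP-D3(BJ)/def2-SVP; the move, -0.7 kcal/mol. The class's own record, 203 steps computed alike: a median move of +0.3 kcal/mol, eight of ten from -0.2 kcal/mol to +0.6 kcal/mol: this step lies under the lower end of that span. Between B3LYP/def2-SVP and B3LYP-D3(BJ)/def2-SVP the class's median move is small, +0.3 kcal/mol: on a next step of this class computed alike it is the allowance that counts: 0.5 kcal/mol around the barrier at B3LYP/def2-SVP with the median added, as in eight of ten or more of these steps. This step's own sum, 37.6 kcal/mol, misses its barrier at B3LYP-D3(BJ)/def2-SVP by 1.0 kcal/mol: more than the allowance. This step's barrier is better taken from ωB97M-V/def2-TZVP, which on the same geometries gives 28.5 kcal/mol.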